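`CC(C)[N-:8]/[N+:5](C)=[N:3]/C.C[CH:1]=[CH2:9]`

An isopropyl group sits on N8, which bears a formal negative charge; a methyl group sits on the central N5, which bears a formal positive charge; and another methyl group sits on N3 of `CC(C)[N-:8]/[N+:5](C)=[N:3]/C`. In `C[CH:1]=[CH2:9]`, C1 carries a methyl group and C9 is a methylene end.

What do these two molecules do? The step as drawn is `CC(C)[N-:8]/[N+:5](C)=[N:3]/C.C[CH:1]=[CH2:9]>>CC(C)[N:8]1[N:5](C)[N:3](C)[C@H:1](C)[CH2:9]1`.

The step drawn here, read from left to right, is a 1,3-dipolar cycloaddition of an azimine to an alkene.

Which bonds change? N3-C1 and N8-C9 are the new bonds. N3-N5 drops to a single bond, and C1-C9 drops to a single bond. The product holds a ring of five atoms: N8, N5, N3, C1 and C9.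

How high should the barrier be, and how much energy should the step release? The forecaster reasoned that the dipole should be quite reactive, because its central positive nitrogen and its terminal anionic nitrogen were poorly stabilized. The isopropyl group was expected to raise the barrier somewhat. The forecaster expected two strong carbon-nitrogen sigma bonds in place of two weaker pi bonds to be strongly favorable. It reasoned that three adjacent lone pairs in the ring and the eclipsed substituents would claw back a good deal. The forecaster therefore expected a clearly exothermic reaction energy that was not enormous.

Now the barrier itself. What follows is electronic energy at ωB97M-V/def2-TZVP on geometries from B3LYP-D3(BJ)/def2-SVP in the gas phase, with each barrier counted from the separated molecules, wherever nothing else is named. The calculation gives a barrier of 17.3 kcal/mol at ωB97M-V/def2-TZVP//B3LYP-D3(BJ)/def2-SVP in the gas phase, in electronic energy, above the separated molecules. The blind forecast of 13.5 kcal/mol for the barrier in electronic energy above the separated molecules at ωB97M-V/def2-TZVP//B3LYP-D3(BJ)/def2-SVP in the gas phase lies 3.8 kcal/mol under the calculated value.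

What happens to this barrier as the kind of energy changes? Zero-point energy brings a barrier of 19.0 kcal/mol at ωB97M-V/def2-TZVP//B3LYP-D3(BJ)/def2-SVP in the gas phase, in electronic energy with zero-point energy, above the separated molecules. Enthalpy comes to a barrier of 18.1 kcal/mol at ωB97M-V/def2-TZVP//B3LYP-D3(BJ)/def2-SVP in the gas phase, in enthalpy, above the separated molecules.

The free energy of activation is the difference in Gibbs free energy between the saddle point and the separated molecules at a chosen temperature and standard state. This kind of energy brings a barrier of 32.2 kcal/mol at ωB97M-V/def2-TZVP//B3LYP-D3(BJ)/def2-SVP in the gas phase, in free energy (harmonic, 1 atm), above the separated molecules. With the low modes treated apart, the figure is a barrier of 32.3 kcal/mol at ωB97M-V/def2-TZVP//B3LYP-D3(BJ)/def2-SVP in the gas phase, in free energy (low modes after Grimme, 1 atm), above the separated molecules. The other standard state yields a barrier of 30.3 kcal/mol at ωB97M-V/def2-TZVP//B3LYP-D3(BJ)/def2-SVP in the gas phase, in free energy (harmonic, 1 M), above the separated molecules and a barrier of 30.4 kcal/mol at ωB97M-V/def2-TZVP//B3LYP-D3(BJ)/def2-SVP in the gas phase, in free energy (low modes after Grimme, 1 M), above the separated molecules.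

What does the level of theory do? Level after level on the same structures (the saddle point and the minima on both sides, from B3LYP-D3(BJ)/def2-SVP), the barrier in electronic energy above the separated molecules in the gas phase reads 13.1 kcal/mol at B3LYP-D3(BJ)/def2-SVP, 12.9 kcal/mol at M06-2X/6-31G(d), 17.4 kcal/mol at M06-2X/def2-TZVP and 17.3 kcal/mol at ωB97M-V/def2-TZVP. Against the level of the geometry, in electronic energy in the gas phase, the change from B3LYP-D3(BJ)/def2-SVP to M06-2X/6-31G(d)//B3LYP-D3(BJ)/def2-SVP moves the barrier, counted from the separated molecules, by 0.2 kcal/mol: the two values count as about the same. With the other basis set, in electronic energy in the gas phase, the change from B3LYP-D3(BJ)/def2-SVP to M06-2X/def2-TZVP//B3LYP-D3(BJ)/def2-SVP raises the barrier, counted from the separated molecules, by 4.3 kcal/mol.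

What does a surrounding continuum do? Going from the gas phase to a conductor-like polarizable continuum model of toluene at B3LYP-D3(BJ)/def2-SVP, in electronic energy, raises the barrier, counted from the separated molecules, by 1.3 kcal/mol. Going from the gas phase to the SMD (solvation model based on density) continuum model of toluene at B3LYP-D3(BJ)/def2-SVP, in electronic energy, moves the barrier, counted from the separated molecules, by 0.9 kcal/mol: the two values count as about the same. Going from the gas phase to a conductor-like polarizable continuum model of acetonitrile at B3LYP-D3(BJ)/def2-SVP, in electronic energy, raises the barrier, counted from the separated molecules, by 2.4 kcal/mol. Going from the gas phase to the SMD (solvation model based on density) continuum model of acetonitrile at B3LYP-D3(BJ)/def2-SVP, in electronic energy, raises the barrier, counted from the separated molecules, by 2.0 kcal/mol.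

Where does the step lead? The path ends with a -28.7 kcal/mol reaction energy at ωB97M-V/def2-TZVP//B3LYP-D3(BJ)/def2-SVP in the gas phase, in electronic energy, between the minima at the two ends of the path. The geometry's own level has a -23.7 kcal/mol reaction energy at B3LYP-D3(BJ)/def2-SVP in the gas phase, in electronic energy, between the minima at the two ends of the path. The separated molecules show a -35.6 kcal/mol reaction energy at ωB97M-V/def2-TZVP//B3LYP-D3(BJ)/def2-SVP in the gas phase, in electronic energy, between the separate, relaxed molecules of the two sides. The blind forecast of -31.0 kcal/mol for the reaction energy in electronic energy between the separate, relaxed molecules of the two sides at ωB97M-V/def2-TZVP//B3LYP-D3(BJ)/def2-SVP in the gas phase lies 4.6 kcal/mol over the calculated value.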